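A four-centre swap: that is what the forecaster thought on seeing the two molecules. I start from the same place, the drawn structures. Partner A is `C[CH:3]=[O:1]`, which bears O1 and C3, and partner B is `C#[C:7][NH:4]C`, which bears N4 and C7. The whole change reads `C[CH:3]=[O:1].C#[C:7][NH:4]C>>C#[C:7][O:1][CH:3](C)[NH:4]C`. I go through the bonds one at a time. N4-C3 forms. C7-O1 forms. N4-C7 breaks. The reacting atoms N4, C3, O1 and C7 close a ring of four atoms at the transition state. That is all I can take from the drawing.

Now the forecaster's line of thought, kept short. The forecaster reasoned that the nitrogen lone pair would attack the carbonyl carbon while the alkynyl carbon would let go of nitrogen and bind to oxygen. It reasoned that orbital overlap around the small ring should be poor. The forecaster argued that the migrating carbon would have no low-lying orbital for being tied to nitrogen and oxygen at once, so the climb was expected to be high. The forecaster thought that a nucleophilic nitrogen and an unhindered aldehyde should keep the climb from being extreme. For the geometry, the forecaster reasoned that the attack on the carbonyl would come ahead of the alkynyl transfer, so the new bond at nitrogen should be the more developed of the two forming bonds. The forecaster assumed that the overall change would be close to thermoneutral. From that, and from both new bonds pictured as partly made, it reasoned that the saddle point should sit centrally.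

I commit to that picture and move on to the calculation. Geometry comes before energy. I take the nitrogen end of the ring. The optimised saddle point has an N4-C3 distance of 1.61 Å at the transition state. The forecast of 1.85 Å for N4-C3 was 0.24 Å too long. Next the oxygen end. There I find a C7-O1 distance of 1.86 Å. On this second length, the forecast of 2.05 Å for C7-O1 was 0.19 Å too long. The third side of the ring is the one that has to open. It goes from an N4-C7 distance of 1.35 Å at the reactant end of the path to an N4-C7 distance of 1.46 Å at the transition state.

Lengths are one measure. I want bond orders too, and I need a convention for them: by bond order is meant the Wiberg bond order in the IAO basis, by charge the IAO charge, at B3LYP-D3(BJ)/def2-SVP. With that fixed, the bond order of N4-C3 at the transition state, 0.75, is larger than that of C7-O1, 0.39. How does the motion across the saddle divide among the bonds? The structure carries a single imaginary frequency of 435i cm-1, and of the stretching of the three forming and breaking bonds in the imaginary mode, C7-O1 makes up 79%. As for the course of the whole path, the path runs in two stages through a single transition state, with no minimum between them.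

How high is the climb? I fix the energy convention before anything else: the level is M06-2X/def2-TZVP//B3LYP-D3(BJ)/def2-SVP in the gas phase and the energies are given in electronic energy, unless something else is named; a barrier is counted from the separated molecules. I ask what the climb is made of. The 24.6 kcal/mol of electronic energy to distort partner A, the 23.8 kcal/mol of electronic energy to distort partner B and the electronic interaction energy of -6.0 kcal/mol between them add up to the barrier of 42.4 kcal/mol in electronic energy above the separated molecules at B3LYP-D3(BJ)/def2-SVP in the gas phase. That was the level of the geometry. At the reference level the step has a barrier of 44.1 kcal/mol in electronic energy above the separated molecules at M06-2X/def2-TZVP//B3LYP-D3(BJ)/def2-SVP in the gas phase. The blind forecast of 40.0 kcal/mol for the barrier in electronic energy above the separated molecules at M06-2X/def2-TZVP//B3LYP-D3(BJ)/def2-SVP in the gas phase was 4.1 kcal/mol too low.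

One question is left: where on the way from reactants to product does the saddle point lie? I go bond by bond. N4-C3 has made 66% of its change in bond order at the transition state. C7-O1 has made 32% of its change in bond order. N4-C7 has made 23% of its change in bond order. Then the mean: on average the three forming and breaking bonds stand at 40% of their change in bond order. About the position, the blind forecast that the transition state would be central holds: the saddle point is central.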